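`[H]/N=C([N:7]=C)\[C:2](C)=[CH:3]/C`

Methyl groups sit on C2 and on C3, and a methylene end sits on N7, in the step `[H]/N=C([N:7]=C)\[C:2](C)=[CH:3]/C>>[H]/N=C1/[N+:7](=C)[C@@H:3](C)[C-:2]1C`. This step is classed by the bonds that change in it: a carbon-nitrogen bond forms and a carbon-carbon double bond becomes a single bond; the other members are steps that start from one molecule, taken from a public data set and computed anew, that share this pattern. Of a structure only the changing bonds, and which of them have an atom in common, decide on membership; 10 non-hydrogen atoms is the largest member's size.

What does the reactant look like? It is one open chain, `[H]/N=C([N:7]=C)\[C:2](C)=[CH:3]/C`, with no formal charge on any atom. At its centre stands an unlabelled carbon with three neighbours: a nitrogen bearing one hydrogen, joined by a double bond; N7, joined by a single bond; and C2, joined by a single bond. N7 carries a double bond to its methylene carbon. C2 carries its methyl group and a double bond to C3, and C3 carries its methyl group and one hydrogen.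

Which bonds change? The central carbon and C2 stand between N7 and C3 in the chain. C3-N7 forms, and C2-C3 drops to a single bond.

What is new in the product? The structure `[H]/N=C1\[C-:2](C)[C@H:3](C)[N+:7]1=C` holds a four-membered ring, made up of the central carbon, N7, C3 and C2. N7 now bears a formal positive charge and C2 a formal negative charge. C3 now bears N7 as its new neighbour and is drawn as a stereocentre.

In this class one molecule passes through the saddle point; level, geometries and harmonic frequencies: B3LYP-D3(BJ)/def2-SVP, gas phase; both barriers count from the minimum at the reactant end of the path. The zero-point energy is the vibrational energy left at absolute zero; the saddle point's share less the starting point's is added to the electronic barrier. This step's barrier is 49.1 kcal/mol in electronic energy and 47.5 kcal/mol with zero-point energy: a correction of -1.6 kcal/mol. Among 77 steps of this class the correction runs from -2.7 kcal/mol to -1.3 kcal/mol in four cases of five, with -2.0 kcal/mol as its median; the step told here lies inside that range. With only the electronic barrier of a further step in hand: take off 2.0 kcal/mol, keep 0.7 kcal/mol as margin; at least four of five counted steps lay inside. What the median correction gives here, 47.1 kcal/mol, misses the computed 47.5 kcal/mol by 0.4 kcal/mol: inside the margin.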